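`C[NH:3][CH2:1][C:6](N)=[C:8]=[O:4]`

Bonds to track: N3-C8 forms and C1-N3 breaks. That is the whole skeleton change in `C[NH:3][CH2:1][C:6](N)=[C:8]=[O:4]>>C[NH:3][C:8](=[O:4])[C:6](N)=[CH2:1]`. In the reactant `C[NH:3][CH2:1][C:6](N)=[C:8]=[O:4]`, N3 carries a methyl group and a hydrogen and is bonded to the methylene carbon C1. C1 is bonded to C6, which bears the amino group and is doubly bonded to the carbonyl carbon C8. O4 stands at the end of that cumulated chain. In the product `[CH2:1]=[C:6](N)[C:8](=[O:4])[NH:3]C`, N3 is attached to C8, so an amide has been made, and C1 is a terminal methylene carbon. As drawn, C6-C8 drops to a single bond and C1-C6 rises to a double bond. The methylamino group therefore walks from C1 to C8, across C6.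

Note for myself on the saddle point: the reacting atoms N3, C1, C6 and C8 form a ring of four atoms there. The saddle point and the minima on both sides were optimised at B3LYP-D3(BJ)/def2-SVP; every other level below is a single point on those structures.

Questions to keep open while reading on. How high is the climb for this group shift? How much does the number move when the level is changed? Does the reaction energy move with it?

Convention before any energy: unless something else is named, an energy here is an electronic energy at B3LYP-D3(BJ)/def2-SVP in the gas phase, and a barrier is counted from the minimum at the reactant end of the path.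

Barriers, taken level by level: keeping the structures of the saddle point and of the minima on both sides as B3LYP-D3(BJ)/def2-SVP gave them, the barrier in electronic energy above the minimum at the reactant end of the path in the gas phase is 31.6 kcal/mol at B3LYP-D3(BJ)/def2-SVP, 31.8 kcal/mol at B3LYP/def2-SVP, 36.3 kcal/mol at M06-2X/def2-TZVP and 35.3 kcal/mol at ωB97M-V/def2-TZVP.

Now the energy difference between the two ends of the path. At the geometry's own level the calculation finds a -39.3 kcal/mol reaction energy in electronic energy between the minima at the two ends of the path at B3LYP-D3(BJ)/def2-SVP in the gas phase. Leaving off the dispersion term yields a -39.3 kcal/mol reaction energy in electronic energy between the minima at the two ends of the path at B3LYP/def2-SVP//B3LYP-D3(BJ)/def2-SVP in the gas phase. Next in line comes a -36.5 kcal/mol reaction energy in electronic energy between the minima at the two ends of the path at M06-2X/def2-TZVP//B3LYP-D3(BJ)/def2-SVP in the gas phase. The fourth entry is a -36.3 kcal/mol reaction energy in electronic energy between the minima at the two ends of the path at ωB97M-V/def2-TZVP//B3LYP-D3(BJ)/def2-SVP in the gas phase.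

Then the shifts of the barrier, same order of levels. Set against B3LYP-D3(BJ)/def2-SVP, B3LYP/def2-SVP//B3LYP-D3(BJ)/def2-SVP moves the barrier, counted from the minimum at the reactant end of the path, by 0.2 kcal/mol, which counts as about the same, both in electronic energy in the gas phase. Set against B3LYP-D3(BJ)/def2-SVP, M06-2X/def2-TZVP//B3LYP-D3(BJ)/def2-SVP raises the barrier, counted from the minimum at the reactant end of the path, by 4.7 kcal/mol, both in electronic energy in the gas phase. Set against B3LYP-D3(BJ)/def2-SVP, ωB97M-V/def2-TZVP//B3LYP-D3(BJ)/def2-SVP raises the barrier, counted from the minimum at the reactant end of the path, by 3.7 kcal/mol, both in electronic energy in the gas phase.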